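How high a barrier separates this aryl radical from its ring-closed product? Here is the step as drawn: `[C@@H]1(c2cc(c[c:9]c2OC[CH:3]=[CH2:8])Cc2ccc(cc2)OCC)O[C@H](CO)[C@H]([C@@H]([C@H]1O)O)O>>c1c(Cc2cc(c3OC[C@@H:3]([CH2:8])[c:9]3c2)[C@H]2[C@@H]([C@H]([C@H](O)[C@H](O2)CO)O)O)ccc(c1)OCC`. The drawing shows a five-membered ring closure by an aryl radical on an allyl group.

Begin with the left side. Where is the unpaired electron? On C9, a carbon of the central benzene ring. Its neighbour in that ring carries the ether oxygen, and from that oxygen a methylene group leads to C3, the inner carbon of the alkene. C8 is the terminal carbon of that alkene. On the other side of the oxygen-bearing carbon sits the sugar ring with its hydroxyl groups, and the ethoxybenzyl group stands para to the ether oxygen.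

What must change? C3-C9 forms, and C8-C3 turns into a single bond. And where is the unpaired electron on the right side? On C8, now a methylene group hanging from the new ring.

So how close do C3 and C9 come at the transition state, and what has become of the alkene bond there? You find C3-C9 at 2.31 Å at the saddle and C8-C3 at 1.34 Å at the saddle. For comparison, take C8-C3 at 1.32 Å in the path's first minimum. Now look across the arrow: C3-C9 at 1.52 Å at the product end of the path and C8-C3 at 1.48 Å at the path's product end.

Now for the energy. Note that the zero is the starting minimum, with gas-phase electronic energy. A neural network potential named OrbMol v2 gave both energies and geometries. The calculation gives this ring closure a barrier of 3.2 kcal/mol. And where does the step finish? The computed step has a -33.6 kcal/mol reaction energy between the minima at either end. A single starting conformer lies behind the barrier. The potential was fitted to ωB97M-V with def2-TZVPD.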